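What is the barrier of the step `C[S:4]Cc1ccoc1.C[CH2:5][Cl:7]>>C[S@+:4](Cc1ccoc1)[CH2:5]C.[Cl-:7]`, and what does its transition state look like?

The forecaster could see the structures, the bonds that change, the level and the medium; it could see no number of the calculation. The step drawn here, read from left to right, is a bimolecular alkylation of a sulfide by an alkyl halide to a sulfonium salt. Partner A is `C[S:4]Cc1ccoc1`, which bears S4, and partner B is `C[CH2:5][Cl:7]`, which bears C5 and Cl7. S4 carries a methyl group and a methylene carbon, and that methylene carbon bears a furan ring. In partner B, C5 carries a methyl group and the chlorine Cl7. The S4-C5 bond forms and the C5-Cl7 bond breaks. The neutral sulfide ends as a cation with three carbon groups on sulfur, and the chlorine leaves as chloride.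

The forecaster reasoned that charge created from neutral partners would cost energy even in a polar continuum. It expected the furan ring to act on S4 only through the saturated methylene and to leave the sulfur a good, soft nucleophile. The methyl group on C5 should raise the barrier modestly. Chloride should be a moderate leaving group. The forecaster concluded that these effects would come to one definite barrier in the low range it committed to. The forecaster reasoned that a large sulfur would keep the transition state stretched. It expected S4-C5 to stand well beyond its final length and C5-Cl7 to be clearly stretched from its starting length. It reasoned that the ion pair of the products would lie above the neutral reactants in energy and that the transition state would therefore fall near the midpoint of bond reorganisation. It concluded that the transition state would be central.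

The geometry is the place to begin. The saddle point has a single imaginary frequency of 381i cm-1, and the path has a single stage. The three reacting atoms span an angle S4-C5-Cl7 of 160° at the transition state. The bond being made ends the path with an S4-C5 distance of 1.83 Å at the product end of the path, and the optimised structure has an S4-C5 distance of 2.51 Å at the transition state. The forecast of 2.40 Å for S4-C5 was 0.11 Å too short, which counts as a hit. The bond being broken starts the path with a C5-Cl7 distance of 1.84 Å at the reactant end of the path and reaches a C5-Cl7 distance of 2.44 Å at the transition state. The forecast of 2.30 Å for C5-Cl7 was 0.14 Å too short, which counts as a hit.

How high does the path climb to this geometry? For the answer, energies are given in electronic energy with zero-point energy at ωB97X-D/def2-TZVP//B3LYP-D3(BJ)/ma-def2-SVP (with p functions on hydrogen) in a conductor-like polarizable continuum model of acetonitrile, unless something else is named, and a barrier is counted from the separated molecules; the geometries were optimised in that medium too. What does it cost to bend the partners into that shape? The electronic distortion energy of partner B at B3LYP-D3(BJ)/ma-def2-SVP (with p functions on hydrogen) in a conductor-like polarizable continuum model of acetonitrile, 24.9 kcal/mol, is larger than that of partner A, 0.5 kcal/mol. Against that cost stands an electronic interaction energy of -11.9 kcal/mol between the two distorted partners at the transition state at B3LYP-D3(BJ)/ma-def2-SVP (with p functions on hydrogen) in a conductor-like polarizable continuum model of acetonitrile. What separates the frontier orbitals of the two partners? The gap from the HOMO of partner B to the LUMO of partner A at B3LYP-D3(BJ)/ma-def2-SVP (with p functions on hydrogen), 8.0 eV, is larger than the gap from the HOMO of partner A to the LUMO of partner B at B3LYP-D3(BJ)/ma-def2-SVP (with p functions on hydrogen), 6.4 eV. The step as drawn comes with a reaction energy of -1.9 kcal/mol in electronic energy with zero-point energy between the separate, relaxed molecules of the two sides at ωB97X-D/def2-TZVP//B3LYP-D3(BJ)/ma-def2-SVP (with p functions on hydrogen) in a conductor-like polarizable continuum model of acetonitrile. The climb comes out at one stage of the treatment as a barrier of 13.4 kcal/mol in electronic energy above the separated molecules at B3LYP-D3(BJ)/ma-def2-SVP (with p functions on hydrogen) in a conductor-like polarizable continuum model of acetonitrile. The figure asked for in the question is a barrier of 22.6 kcal/mol in electronic energy with zero-point energy above the separated molecules at ωB97X-D/def2-TZVP//B3LYP-D3(BJ)/ma-def2-SVP (with p functions on hydrogen) in a conductor-like polarizable continuum model of acetonitrile. The blind forecast of 23.0 kcal/mol for the barrier in electronic energy with zero-point energy above the separated molecules at ωB97X-D/def2-TZVP//B3LYP-D3(BJ)/ma-def2-SVP (with p functions on hydrogen) in a conductor-like polarizable continuum model of acetonitrile was 0.4 kcal/mol too high, which counts as a hit.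

How far have the two bonds come at the saddle point? Charges are IAO charges and bond orders are Wiberg bond orders in the IAO basis, at B3LYP-D3(BJ)/ma-def2-SVP (with p functions on hydrogen). The optimised structure has S4-C5 with a bond order of 0.38 at the transition state and C5-Cl7 with a bond order of 0.40. S4-C5 stands at 40% of its change in bond order, and C5-Cl7 stands at 58% of its change in bond order. The two forming and breaking bonds have made 49% of their change in bond order on average, and the structure has a synchronicity of 0.81 at the transition state. Of the stretching of the two forming and breaking bonds in the imaginary mode, S4-C5 makes up 50%; of the stretching of the two forming and breaking bonds in the imaginary mode, C5-Cl7 makes up 50%. The blind forecast that the transition state would be central holds: this is a central transition state.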